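We start with two lines on the board: `N=[C:9](N)[NH2:11].C/[CH:4]=[CH:10]\O>>[H]/N=[C:9](/N)[CH:4](C)[CH:10](O)[NH2:11]` is the first reaction, and `C[N:6](/[N:8]=[CH:5]/O)[CH:12]=O>>C/[N:6]=[N:8]/[CH:5](O)[CH:12]=O` is the second reaction. When the enol slots into a carbon-nitrogen bond of guanidine, and when a formyl group shifts from nitrogen to carbon inside one molecule, how do the two barriers stand to each other, in electronic energy and in free energy?

Take guanidine on the left of the first arrow, `N=[C:9](N)[NH2:11]`. One carbon, C9, carries three nitrogens: one joined by a double bond and bearing a single hydrogen, two as amino groups. One of those amino groups is labelled, N11, and we watch it. The partner is `C/[CH:4]=[CH:10]\O`, a small enol. Its carbon-carbon double bond joins C4 and C10; C4 bears a methyl group, C10 bears a hydroxyl group, and each keeps one hydrogen of its own.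

Now we read across the arrow to `[H]/N=[C:9](/N)[CH:4](C)[CH:10](O)[NH2:11]`. N11 has moved from C9 to C10. Two bonds form, C4-C9 and C10-N11. One breaks, C9-N11. C10-C4 drops to a single bond. The atoms involved, C9, N11, C10 and C4, are the reacting atoms, and at the saddle point they form a ring of four atoms. C9 keeps its double-bonded nitrogen and its other amino group, and now carries a carbon where an amino group stood. C4 has four single bonds, to the methyl group, its hydrogen, C9 and C10. C10 has four single bonds too, to the hydroxyl group, N11, its hydrogen and C4, so one carbon now bears both oxygen and nitrogen. Two molecules have become one, and the enol unit is gone.

Now the other arrow, and its starting molecule `C[N:6](/[N:8]=[CH:5]/O)[CH:12]=O`. N6 carries three things: a methyl group, a formyl group whose carbon is C12, and N8 through a single bond. N8 is joined by a double bond to C5, and C5 bears a hydroxyl group and one hydrogen. So the drawing is a chain of two nitrogens, with a formyl group on one of them and a hydroxyl-bearing carbon on the other.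

Across the arrow stands `C/[N:6]=[N:8]/[CH:5](O)[CH:12]=O`. The formyl group is now bonded to C5. N6-C12 breaks and C12-C5 forms. N6-N8 rises to a double bond, and C5-N8 drops to a single bond. Here too the reacting atoms, C12, N6, N8 and C5, form a ring of four atoms at the saddle point. At the end N6 bears its methyl group and a double bond to N8, while C5 has four single bonds, to N8, the hydroxyl group, its hydrogen and C12. The formyl group keeps its carbon-oxygen double bond and its hydrogen throughout. The start has a carbon-nitrogen double bond; the end has a nitrogen-nitrogen double bond in its place.

Let us set the two side by side. In each reaction one carbon-nitrogen bond breaks and one carbon-carbon bond forms, and each draws its reacting atoms into a ring of four. In each, a carbon that starts in a double bond ends with four single bonds. Every species on the board is drawn neutral, and none holds a ring at either end of its arrow. The drawings part in several places. The first reaction makes a further bond, carbon to nitrogen, and its count of double bonds goes down by one; the second reaction keeps its count, one double bond going and another appearing. What moves in the first reaction is an amino nitrogen leaving its carbon; what moves in the second reaction is a formyl carbon leaving its nitrogen. The first reaction holds four carbons, three nitrogens and one oxygen; the second reaction holds three carbons and two each of nitrogen and oxygen.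

Counting what stands left of each arrow, the first reaction starts from two molecules, the second reaction from one; in neither is a hydrogen among the atoms whose bonds form or break.

The first reaction's barriers are counted from the separated molecules, the second's from the minimum at the reactant end of the path; all stand at ωB97M-V/def2-TZVP on geometries from B3LYP-D3(BJ)/def2-SVP in the gas phase. Zero-point and thermal terms come from a frequency calculation at B3LYP-D3(BJ)/def2-SVP, at 298.15 K.

The barrier of the first reaction, kind by kind, in kcal/mol: 61.5 (electronic energy), 62.4 (with zero-point energy), 61.4 (enthalpy), 75.6 (free energy, harmonic, 1 atm), 73.8 (free energy, low modes after Grimme, 1 M).

The second reaction's barrier in kcal/mol: electronic energy 60.6; with zero-point energy 58.3; enthalpy 58.1; free energy (harmonic, 1 atm) 58.5; free energy (low modes after Grimme, 1 M) 58.6.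

At 298.15 K a move of the standard state from 1 atm to 1 M takes 1.9 kcal/mol (RT ln 24.46) off a free-energy barrier where two molecules become one saddle point, as in the first reaction; where one species goes in, as in the second reaction, it changes nothing. Apart from the standard state, the last step moves the first reaction's barrier by +0.1 and the second's by +0.1 kcal/mol: the low modes' treatment after Grimme.

Between the enol's insertion into guanidine and the formyl shift, the two barriers, within 1.0 kcal/mol of each other in electronic energy, lie 15.2 kcal/mol apart in free energy (low modes after Grimme, 1 M), the first reaction's the higher.

Two molecules become one on the line with guanidine, and one molecule stays one on the line with the formyl group. Step by step, the first reaction's barrier less the second's changes by +3.2 with zero-point energy, by -0.8 on the way to enthalpy, by +13.8 on the way to free energy and by -1.9 kcal/mol in the last step: together +14.3 kcal/mol, from +0.9 kcal/mol in electronic energy to +15.2 kcal/mol in free energy (low modes after Grimme, 1 M). Of the four steps the step to free energy moves the gap most; what the step to free energy gives, the last step takes back in part.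

Each saddle point holds its ring of four reacting atoms, and from enthalpy to free energy (harmonic, 1 atm) the first reaction's barrier shifts by +14.2 and the second reaction's by +0.4 kcal/mol; 13.8 kcal/mol lies between the two steps, and the higher one is the first reaction's.

Guanidine and the enol are two molecules that are one structure at the saddle point. The first reaction: translation +10.7, rotation +5.9, vibrations -2.4 kcal/mol: together the step of +14.2 kcal/mol from enthalpy to free energy (harmonic, 1 atm). The formyl compound is one molecule and is still one structure at its saddle point. The second reaction: translation 0.0, rotation +0.1, vibrations +0.3 kcal/mol: together the step of +0.4 kcal/mol from enthalpy to free energy (harmonic, 1 atm).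

Across the two drawings, translation and rotation, the motion of whole molecules, move the first reaction's barrier by +16.6 and the second reaction's by +0.1 kcal/mol: in the first reaction the vibrations give back a part of what the lost motion costs.

For our pair, guanidine and the enol on one side and the formyl compound on the other, as in 100 of 100 pairs of this kind, the reaction from two molecules has the higher step from enthalpy to free energy. Where two molecules must meet, the saddle point has less freedom of motion than the separate molecules; the entropy lost, times the temperature, adds to the free-energy barrier.

Back at the drawings of guanidine with its enol and of the formyl compound, adding zero-point energy moves the second reaction's barrier by -2.3 and the first reaction's by +0.9 kcal/mol: the second reaction's step is the lower by 3.2 kcal/mol.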